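`[BH3-:5][NH3+:4].CC(=O)N(C)[C@@H](C)[CH:1]=[O:2]>>[BH2:5][NH2:4].CC(=O)N(C)[C@@H](C)[CH2:1][OH:2]`

`[BH3-:5][NH3+:4].C[C@H](c1ccc(Br)cc1)[CH:1]=[O:2]>>[BH2:5][NH2:4].C[C@H](c1ccc(Br)cc1)[CH2:1][OH:2]`

The pair shown is made of two reactions of a single class: each time, from left to right as drawn, a transfer of two hydrogens from an amine borane to a carbonyl group.

What stays the same: the acetyl(methyl)amino member and the 4-bromophenyl member both start from the same amine borane, with B5 bonded to N4, H5 on B5 and H4 on N4, and with a negative formal charge on boron and a positive one on nitrogen. Each has an aldehyde as its partner on the left-hand side, with C1 as the carbonyl carbon and O2 as its oxygen. On the right-hand side of both stand a neutral molecule, in which B5 and N4 each keep two hydrogens, and an alcohol. The right-hand side has two new bonds, C1-H5 and O2-H4. B5-H5 and N4-H4 are gone. C1-O2 drops to a single bond.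

The changed group sits on the carbon next to C1, which also carries a methyl group and a hydrogen. In the acetyl(methyl)amino member, that carbon is bonded to an amide nitrogen bearing a methyl group and an acetyl group. In the 4-bromophenyl member, it is bonded to a benzene ring with bromine in the para position. On both sides of each reaction the group stands on that same carbon, next to C1.

The same structures, optimised at B3LYP-D3(BJ)/def2-SVP, are used for both kinds of energy, and the harmonic frequencies come from that level; lower means more negative or less positive, and a lower member is named only where the two differ by more than 1.0 kcal/mol; a reaction energy is, for both members, the difference between the separate, relaxed molecules of the two sides, left-hand side subtracted from right-hand side; neither the level nor the medium changes: each number is a reaction energy at B3LYP-D3(BJ)/def2-SVP in the gas phase; a molecule's zero-point-corrected energy takes in, beside the electronic energy, the energy that its harmonic vibrations keep at absolute zero.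

The acetyl(methyl)amino member has a reaction energy of -25.8 kcal/mol in electronic energy, the 4-bromophenyl member one of -22.6 kcal/mol: the acetyl(methyl)amino member is lower in reaction energy by 3.2 kcal/mol.

The reaction energies in the zero-point-corrected energy are -23.5 kcal/mol (the acetyl(methyl)amino member) and -20.8 kcal/mol (the 4-bromophenyl member), so that the acetyl(methyl)amino member lies 2.7 kcal/mol lower.

The difference, the 4-bromophenyl member's reaction energy less the acetyl(methyl)amino member's, is itself a reaction energy: that of a formal exchange, the 4-bromophenyl member's reaction run forwards and the acetyl(methyl)amino member's run backwards.

On going from electronic energy to the zero-point-corrected energy the reaction energy of the acetyl(methyl)amino member shifts by +2.3 kcal/mol, the one of the 4-bromophenyl member by +1.8 kcal/mol; the difference reads +3.2 kcal/mol in electronic energy and +2.7 kcal/mol in the zero-point-corrected energy and so changes by 0.5 kcal/mol.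

Within the class (275 counted pairs from 255 reactions), a pair's difference changes by a median of 0.2 kcal/mol, against 1.6 kcal/mol for a reaction energy alone, both as sizes; in eight pairs out of ten the change is 0.4 kcal/mol or less; for the 200 pairs that can be ranked in electronic energy, the ranking in the zero-point-corrected energy is the same in 188, reversed in none and too close to call in 12; this pair is one of the pairs counted for the class.

On a further pair from this class, carry the difference in electronic energy over unchanged; eight times out of ten the difference in the zero-point-corrected energy lies within 0.4 kcal/mol of that; in 188 of the 200 ranked pairs the lower member stays the same; one reaction energy alone shifts by 1.6 kcal/mol in the median, at least double the 0.2 kcal/mol of a difference; the counts compare one setting with the other and give no verdict on the harmonic treatment.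

In this pair the difference changes by 0.5 kcal/mol, outside the rule's 0.4 kcal/mol; the acetyl(methyl)amino member stays the lower member, in electronic energy and in the zero-point-corrected energy.

How often such an estimate holds was counted on some computed cases of the class; for further cases it may hold less often.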